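`C/[N:3]=[N+:4](\C)[N-:2]c1c(F)c(F)c(F)c(F)c1F.Cl[C:1]#[CH:6]>>C[N:3]1[N:4](C)[N:2](c2c(F)c(F)c(F)c(F)c2F)[CH:6]=[C:1]1Cl`

`C/[N:3]=[N+:4](\C)[N-:2]c1ccccc1Cl.Cl[C:1]#[CH:6]>>C[N:3]1[N:4](C)[N:2](c2ccccc2Cl)[CH:6]=[C:1]1Cl`

The pair shown is made of two reactions of a single class: from left to right as drawn, a 1,3-dipolar cycloaddition of an azimine to an alkyne each time.

The pentafluorophenyl member and the 2-chlorophenyl member have the same alkyne on the left-hand side, with chlorine on C1 and hydrogen on C6, and beside it an azimine chain N3-N4-N2 with a methyl group on N3 and a methyl group on N4. Each left-hand side consists of two separate molecules. Each right-hand side is one molecule, a five-membered ring of N3, N4, N2, C6 and C1. In both members two bonds form, N3-C1 and N2-C6. N3-N4 is double on the left-hand side and single on the right-hand side. C1-C6 is triple on the left-hand side and double on the right-hand side, where it is the one double bond of the ring. No bond between two atoms is lost outright. The formal positive charge on N4 and the formal negative charge on N2 are absent from the right-hand side. The one group that is changed stands on N2, an atom whose bonds change: on the left-hand side at the end of the chain, on the right-hand side on a ring atom bonded to N4 and C6. In the pentafluorophenyl member it is a benzene ring bonded to N2 through one carbon, with fluorine on each of the other five ring carbons. In the 2-chlorophenyl member it is a benzene ring bonded to N2 in the same way, with chlorine on a ring carbon next to the bonded carbon and hydrogen on the other four.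

The same structures, those optimised at B3LYP-D3(BJ)/def2-SVP, are used at both levels; two reaction energies within 1.0 kcal/mol of each other are too close to call; otherwise the more negative one is named as the lower; either member's reaction energy is a difference between the separate, relaxed molecules of the two sides: right-hand side less left-hand side; gas phase and electronic energy are common to the four reaction energies.

For the reaction energy at M06-2X/def2-TZVP the calculation returns -55.0 kcal/mol for the pentafluorophenyl member and -58.9 kcal/mol for the 2-chlorophenyl member, so that the 2-chlorophenyl member lies 3.9 kcal/mol lower.

The pentafluorophenyl member's reaction energy at ωB97M-V/def2-TZVP amounts to -58.2 kcal/mol, the 2-chlorophenyl member's to -62.9 kcal/mol; the difference comes to 4.7 kcal/mol, and the lower value belongs to the 2-chlorophenyl member.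

On paper, the 2-chlorophenyl member's reaction forwards and the pentafluorophenyl member's backwards add up to an exchange, whose energy is the 2-chlorophenyl member's reaction energy less the pentafluorophenyl member's.

Between M06-2X/def2-TZVP and ωB97M-V/def2-TZVP the shifts in reaction energy are -3.2 kcal/mol for the pentafluorophenyl member, -4.0 kcal/mol for the 2-chlorophenyl member; that takes the difference from -3.9 kcal/mol to -4.7 kcal/mol: a change of 0.8 kcal/mol.

The count for this class covers 570 pairs built from 377 reactions: the median sizes are 2.8 kcal/mol for the shift of a reaction energy and 0.3 kcal/mol for the change of a difference; in eight pairs out of ten the change stays at 0.7 kcal/mol or less; a lower member can be named at M06-2X/def2-TZVP in 473 pairs: at ωB97M-V/def2-TZVP the same member is lower in 444, the other in none, and the call is too close in 29; that count includes this pair.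

Looking ahead to the next pair of this class, no correction is applied: the difference at M06-2X/def2-TZVP is taken over at ωB97M-V/def2-TZVP, and eight times out of ten that misses by 0.7 kcal/mol or less; the lower member stays the lower in 444 of 473 pairs that can be ranked; single reaction energies are shifted at least twice as much, 2.8 kcal/mol against 0.3 kcal/mol in the median; what is measured is the change of level, not the error of either level.

Held against that rule, this pair's difference changes by 0.8 kcal/mol, outside the rule's 0.7 kcal/mol; at M06-2X/def2-TZVP as at ωB97M-V/def2-TZVP, the lower reaction energy belongs to the 2-chlorophenyl member.

How often such an estimate holds was counted on some computed cases of the class; for further cases it may hold less often.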